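`c1ccc([N+:9](=[CH2:2])[O-:3])cc1.O=C1OC[CH:8]=[CH:4]1`

Five atoms make the ring in which the bonds change: C2, N9 and O3 on one partner, C4 and C8 on the other. I write the step down so that I can count along it: `c1ccc([N+:9](=[CH2:2])[O-:3])cc1.O=C1OC[CH:8]=[CH:4]1>>O=C1OC[C@H:8]2[O:3][N:9](c3ccccc3)[CH2:2][C@@H:4]12`. The step drawn here, read from left to right, is a 1,3-dipolar cycloaddition of a nitrone to an alkene.

I take the left side apart. In `[CH2:2]=[N+:9]([O-:3])c1ccccc1`, N9 carries the phenyl ring and the formal positive charge. O3 sits on N9 with the formal negative charge. C2 is the methylene end, double-bonded to N9. That gives me three ring atoms in a row: C2, N9, O3. In `O=C1[CH:4]=[CH:8]CO1`, C4 and C8 share the double bond. C4 is attached to the carbonyl carbon of the ester group. C8 is attached to the methylene carbon next to the ring oxygen.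

Now the right side. Two bonds form: C2-C4 and O3-C8. C2-N9 drops to a single bond. C4-C8 drops to a single bond. The phenyl ring stays on N9. The new ring runs O3, N9, C2, C4, C8 and back to O3. It shares C4 and C8 with the ring of the ester. The drawing stops there. It leaves me two things open: where the top of the path stands and how high it is.

I fix my terms now. By bond order is meant the Wiberg bond order in the IAO basis. Barriers are counted from the complex of the two partners; unless something else is named they are given in electronic energy, in the gas phase, at B3LYP-D3(BJ)/def2-SVP.

Where does the transition state lie? The transition state lies at 49% of the stretch of the path in which the bonds change. I look at C2-C4 and O3-C8 there. At 49% of the stretch of the path in which the bonds change the electronic energy at B3LYP-D3(BJ)/def2-SVP in the gas phase is 9.4 kcal/mol above the complex of the two partners, with C2-C4 at 2.21 Å (bond order 0.36), O3-C8 at 2.06 Å (0.36).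

How high is that top? The calculation gives a barrier in electronic energy above the complex of the two partners at B3LYP-D3(BJ)/def2-SVP in the gas phase that comes to 9.4 kcal/mol. Beside it stands a barrier in electronic energy above the complex of the two partners at ωB97M-V/def2-TZVP//B3LYP-D3(BJ)/def2-SVP in the gas phase that comes to 12.4 kcal/mol.

How far have the two forming bonds come at the transition state? The two forming bonds have made 37% of their change in bond order at the transition state, on average: by that measure (under 40% early, over 60% late) it is early; where it lies on the way, in per cent of the stretch, is another measure. The path has a single stage. The transition state is exo: the rest of the alkene's ring, the ring that holds C4 and C8, points away from the dipole's middle atom, N9.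

I go on to C2-C4 and O3-C8 again. At 96% of the stretch of the path in which the bonds change the electronic energy at B3LYP-D3(BJ)/def2-SVP in the gas phase is 17.5 kcal/mol below the complex of the two partners, with C2-C4 at 1.63 Å (bond order 0.90), O3-C8 at 1.57 Å (0.86). The point at 96% of that stretch is not the path's end: its energy stands 6.6 kcal/mol above the minimum at the product end of the path. The step comes out with a -24.1 kcal/mol reaction energy in electronic energy between the minima at the two ends of the path at B3LYP-D3(BJ)/def2-SVP in the gas phase.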